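`C/[N:1]=[N:4]/[CH2:3][C:2](N)=O`

The ring of atoms in which the bonds change, four atoms at the saddle point, runs through N1, N4, C3 and C2 in the step `C/[N:1]=[N:4]/[CH2:3][C:2](N)=O>>C[N:1]([N:4]=[CH2:3])[C:2](N)=O`. In this step, as in every member of its class, a carbon-nitrogen bond forms, a carbon-carbon bond breaks, a carbon-nitrogen single bond becomes a double bond and a nitrogen-nitrogen double bond becomes a single bond; the members are steps that start from one molecule, all from a public data set and recomputed here. The class takes in which changing bonds share an atom and leaves out all else in a structure; in size the members go up to 10 non-hydrogen atoms. Reactant and product are neutral, open-chain isomers, and no atom in either carries a formal charge as drawn. The reactant is an azo compound with a primary amide at one end of its chain. N1 bears a methyl group and is joined to N4 by a trans double bond. N4 is bonded to the methylene carbon C3, which carries two hydrogens and links the azo unit to the carbonyl carbon C2. Besides C3, C2 bears the carbonyl oxygen and an amino group. Neither nitrogen of the azo unit bears hydrogen. In the step, C3-C2 breaks and the new bond C2-N1 forms. N4-N1 drops to a single bond, and C3-N4 rises to a double bond. The product is a semicarbazone of formaldehyde: N1 now bears the methyl group, N4 and C2 through three single bonds, and C3 is a terminal methylene end doubly bonded to N4. One level throughout, B3LYP-D3(BJ)/def2-SVP, gas phase, geometries and harmonic frequencies included; in this class one molecule passes through the saddle point; each barrier is taken from the minimum at the reactant end of the path. At absolute zero the vibrations still hold energy, the zero-point energy; its change up to the saddle point corrects the electronic barrier. In electronic energy the barrier is 56.9 kcal/mol, with zero-point energy 54.9 kcal/mol: this step's correction comes to -2.0 kcal/mol. -2.1 kcal/mol is the median correction over 31 of the class's steps, and -2.9 kcal/mol to -1.4 kcal/mol holds four in five of them; the step told here lies inside that range. An estimate for a further step of the class: its electronic barrier with 2.1 kcal/mol taken off, give or take 0.8 kcal/mol; at least four counted steps in five bear that out. Here: 56.9 kcal/mol less 2.1 kcal/mol leaves 54.8 kcal/mol, against 54.9 kcal/mol computed: 0.1 kcal/mol apart, inside the margin.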